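A: Take the groups in `Cc1ccc([C:4]2=[CH:1][C@@H:3]([SiH3:6])[CH:9]=[CH:7]2)cc1>>Cc1ccc([C:4]2=[CH:7][C@H:9]([SiH3:6])[CH:3]=[CH:1]2)cc1` as drawn: C3 carries the silyl group and one hydrogen, and C4 carries the para-methylphenyl group.

B: And the neighbours of C3?

A: C1 and C9, each a ring carbon with one hydrogen. C1 is double-bonded to C4, C9 is double-bonded to C7, and C7 is joined to C4 by a single bond.

B: What ring is that?

A: The reactant has a ring of five carbons with two double bonds and one saturated carbon, a substituted cyclopentadiene.

B: Now the right-hand side. Where does the silicon end up?

A: On C9, the neighbour of C3. In the product C9 carries the silyl group and one hydrogen, and C3 is a ring carbon with one hydrogen, double-bonded to C1.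

B: Then the para-methylphenyl group stays on C4?

A: It does, and C4 is now double-bonded to C7.

B: Which bonds must change?

A: Si6-C9 forms and Si6-C3 breaks. C3-C1 rises to a double bond and C7-C4 rises to a double bond. C9-C7 drops to a single bond and C4-C1 drops to a single bond.

B: That is one silyl group walking one place round the ring, with the two double bonds rearranged in the same step. And the hydrogens?

A: Each ring carbon keeps its hydrogen; the silicon alone changes its carbon.

B: How high is the barrier for that shift?

A: Each number in a solvent rests on single points at the gas-phase geometries, in electronic energy at B3LYP-D3(BJ)/def2-SVP, and is set against the gas phase; the barrier is counted from the minimum at the reactant end of the path; up to 0.5 kcal/mol counts as about the same. The calculation finds a barrier of 14.4 kcal/mol in the gas phase for the silyl shift from C3 to C9.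

B: In acetonitrile the conductor-like model lowers the barrier by 0.3 kcal/mol and SMD lowers it by 0.3 kcal/mol: both count as about the same as in the gas phase.

A: In toluene the conductor-like model lowers the barrier by 0.2 kcal/mol and SMD lowers it by 0.1 kcal/mol: both count as about the same as in the gas phase.

B: Acetonitrile and toluene leave the barrier about where the other does, 0.1 kcal/mol apart, both in the conductor-like model.

A: The charges are IAO charges.

B: The labelled atoms are the ring carbons C1, C3, C4, C7 and C9 and the silicon Si6: Si6-C9 forms, Si6-C3 breaks, C3-C1 and C7-C4 rise to double bonds, and C9-C7 and C4-C1 drop to single bonds.

A: At the transition state the labelled atoms bear about as much charge, signs aside, as at the reactant end of the path.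

B: Take 100 steps computed alike whose labelled atoms bear about as much charge, signs aside, at the transition state: acetonitrile in the conductor-like model lowers the barrier in 51 of them, leaves it about the same in 33 and raises it in 16; this step is among the 33 with about the same barrier; in SMD acetonitrile leaves this step's barrier about the same.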